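Take the step `COC(=O)[c:10]1[n:1][n:7][cH:9][n:3][n:4]1.C[C:6]#[C:8]C(F)(F)F>>COC(=O)[C@:10]12[N:1]=[N:7][C@H:9]([N:3]=[N:4]1)[C:8](C(F)(F)F)=[C:6]2C` and read off what sits on its reacting atoms: an ester group on C10, a hydrogen on C9, a methyl group on C6 and a trifluoromethyl group on C8. The step drawn here, read from left to right, is a Diels-Alder reaction of an azine with an alkyne. What do you have on the left? One molecule is a six-membered ring of four nitrogens and two carbons. Its carbons are C10 and C9, with N1 and N7 on one path between them and N4 and N3 on the other. The second molecule is an alkyne, and its triple bond joins C6 to C8. And on the right? You have one molecule, a bridged bicycle with C10 and C9 as its bridgeheads. Three bridges link those two atoms, each of two atoms and each holding a double bond. Which bonds are new? Two bonds form: C10-C6 and C9-C8. Which bonds are gone? None is lost outright; the changes in the ring and the alkyne are changes of bond order. C10-N1, C10-N4, N3-C9 and N7-C9 each drop to a single bond. N1-N7 and N4-N3 each rise to a double bond. C6-C8, a triple bond on the left, is a double bond on the right. What has become of the two ring carbons? C10 and C9 each carry four single bonds on the right. Both reaction energies are taken between the separate, relaxed molecules of the two sides, the reactant side's energy being taken off the product side's; everything here is at B3LYP-D3(BJ)/def2-SVP in the gas phase, the geometries and harmonic frequencies too; the class is one in which two molecules become one; for the free energies every species is an ideal gas at 1 atm and 298.15 K; the entropy term is minus the temperature times the change of entropy, product side less reactant side, a plus sign for entropy lost. The correction of this step is +17.0 kcal/mol: its reaction energy is -43.8 kcal/mol in electronic energy and -26.8 kcal/mol in free energy. The entropy term, taken alone, is +15.1 kcal/mol: joining two molecules into one turns translation and rotation into vibration; zero-point energy and thermal enthalpy make up the other +1.9 kcal/mol of the correction. Taking every class together, over 30,148 computed steps in which two molecules become one, none larger than 28 non-hydrogen atoms, the middle one of the corrections is +18.1 kcal/mol; four in five stay between +16.0 kcal/mol and +19.8 kcal/mol; without a class to go by, the rule by the count of molecules gives the estimate: the electronic reaction energy plus 18.1 kcal/mol, with a margin of 2.1 kcal/mol. That count is mostly of cycloadditions, though, and a whole class of any kind can lie outside its margin, often at about 15 kcal/mol. Within the class, over 182 counted steps, the correction has its median at +17.7 kcal/mol; +15.7 kcal/mol to +19.3 kcal/mol holds four of five; the step told here stands inside that range. With the class known, add 17.7 kcal/mol to a further step's electronic reaction energy to get the one in free energy, with a margin of 2.0 kcal/mol (that range's widest reach from the median: at least four in five of the counted corrections are inside that margin); such a margin covers the correction alone and says nothing of how accurate either reaction energy is. The rule by the count of molecules, worked on this step, gives -25.7 kcal/mol where the calculation has -26.8 kcal/mol: 1.1 kcal/mol apart, inside that rule's margin of 2.1 kcal/mol. The class's rule yields -43.8 kcal/mol plus 17.7 kcal/mol, that is -26.1 kcal/mol, and leaves 0.7 kcal/mol to the computed -26.8 kcal/mol: inside the class's margin of 2.0 kcal/mol; on this step the class's rule is the closer of the two.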